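Start with the bonds that change in `C[C:4]1=[C:2](c2ccncc2)[CH2:5][O:3][S@:1](=O)[CH2:9]1>>C[C:4]([C:2](c1ccncc1)=[CH2:5])=[CH2:9].O=[S:1]=[O:3]`: C9-S1 breaks and C5-O3 breaks. No bond has to be made between atoms that are apart at the start. Does that leave anything else to change? Yes, three bonds gain and one gives up. C9-C4 rises to a double bond. C2-C5 rises to a double bond. O3-S1 rises to a double bond. C4-C2 drops to a single bond.

What are you looking at on the left? A ring of six atoms as drawn, running S1, O3, C5, C2, C4, C9. C2 carries the pyridine ring, C4 carries a methyl group, and S1 carries a further oxygen outside the ring. On the right, S1 and O3 leave in one small molecule, and the four carbons C9, C4, C2 and C5 stay behind as a chain with a double bond at each end.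

As drawn, from left to right, this step is a retro-hetero-Diels-Alder loss of sulfur dioxide from a sultine to a diene.

Where does the saddle point come from? It was optimised at B3LYP-D3(BJ)/def2-SVP in gas phase, along with the minima on both sides, and there the reacting atoms form a ring of six atoms, with an exo shape. Every other level you meet today is a single point on those geometries.

Two questions are open. How high is the barrier? And how far does that number differ from one level to the next?

For all that comes now, energies are given in electronic energy at B3LYP-D3(BJ)/def2-SVP in the gas phase and a barrier is counted from the reactant at its lowest located minimum, unless something else is named. Leaving the sultine costs a barrier of 21.0 kcal/mol in electronic energy above the reactant at its lowest located minimum at B3LYP-D3(BJ)/def2-SVP in the gas phase. The balance of the whole step is a reaction energy that comes to 16.5 kcal/mol in electronic energy between the separate, relaxed molecules of the two sides at B3LYP-D3(BJ)/def2-SVP in the gas phase.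

Next comes B3LYP/def2-SVP, which keeps the basis set of the geometry's own level. What does the step cost here? The calculation gives a barrier of 21.5 kcal/mol in electronic energy above the reactant at its lowest located minimum at B3LYP/def2-SVP//B3LYP-D3(BJ)/def2-SVP in the gas phase. The balance of the step is a reaction energy that comes to 9.9 kcal/mol in electronic energy between the separate, relaxed molecules of the two sides at B3LYP/def2-SVP//B3LYP-D3(BJ)/def2-SVP in the gas phase. From B3LYP-D3(BJ)/def2-SVP to B3LYP/def2-SVP//B3LYP-D3(BJ)/def2-SVP the barrier, counted from the reactant at its lowest located minimum, moves by 0.5 kcal/mol: the two values count as about the same; both barriers are in electronic energy in the gas phase.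

Now change the basis set, to B3LYP/6-31G(d). Here you find a barrier of 20.6 kcal/mol in electronic energy above the reactant at its lowest located minimum at B3LYP/6-31G(d)//B3LYP-D3(BJ)/def2-SVP in the gas phase. For the whole step, the same single points yield a reaction energy that comes to 8.3 kcal/mol in electronic energy between the separate, relaxed molecules of the two sides at B3LYP/6-31G(d)//B3LYP-D3(BJ)/def2-SVP in the gas phase. From B3LYP-D3(BJ)/def2-SVP to B3LYP/6-31G(d)//B3LYP-D3(BJ)/def2-SVP the barrier, counted from the reactant at its lowest located minimum, moves by 0.4 kcal/mol: the two values count as about the same; both barriers are in electronic energy in the gas phase.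

Which level is left? PBE0-D3(BJ)/def2-TZVP, with a different functional and a different basis set. The step costs a barrier of 23.2 kcal/mol in electronic energy above the reactant at its lowest located minimum at PBE0-D3(BJ)/def2-TZVP//B3LYP-D3(BJ)/def2-SVP in the gas phase. Its balance is a reaction energy that comes to 14.6 kcal/mol in electronic energy between the separate, relaxed molecules of the two sides at PBE0-D3(BJ)/def2-TZVP//B3LYP-D3(BJ)/def2-SVP in the gas phase. From B3LYP-D3(BJ)/def2-SVP to PBE0-D3(BJ)/def2-TZVP//B3LYP-D3(BJ)/def2-SVP the barrier, counted from the reactant at its lowest located minimum, rises by 2.2 kcal/mol; both barriers are in electronic energy in the gas phase. Outside that comparison, ωB97M-V/def2-TZVP, which benchmarks usually find more accurate, gives this step a reaction energy of +9.9 kcal/mol on the same geometries.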